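Which bonds have to be made and broken in `CC(C)[CH:1]=[C:6]=O.Fc1cc(F)cc([CH:4]=[O:8])c1>>CC(C)[C@H:1]1[C:6](=O)[O:8][C@H:4]1c1cc(F)cc(F)c1`? Two new bonds are made between the labelled atoms: C1-C4 forms and C6-O8 forms. No bond breaks outright. C1-C6 drops to a single bond, and C4-O8 drops to a single bond.

The step drawn here, read from left to right, is a [2+2] cycloaddition of a ketene with a carbonyl compound to a beta-lactone.

What is each molecule? One reactant, `CC(C)[CH:1]=[C:6]=O`, is the ketene. In it C1 is doubly bonded to C6, and C6 is doubly bonded to an oxygen atom that carries no label. The other reactant, `[O:8]=[CH:4]c1cc(F)cc(F)c1`, is an aromatic aldehyde, with C4 doubly bonded to O8. The product, `CC(C)[C@H]1C(=O)O[C@H]1c1cc(F)cc(F)c1`, is the beta-lactone, one molecule made from both.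

What does each reacting atom bear? C1 bears one hydrogen and an isopropyl group, whose central carbon holds two methyl groups. C6 bears no hydrogen, and its neighbours in the ketene are C1 and the unlabelled oxygen. C4 bears one hydrogen and a phenyl ring. That ring carries two fluorine atoms, both meta to the ring carbon joined to C4. O8 has C4 as its sole neighbour in the aldehyde.

How are the atoms connected in the product? The beta-lactone holds a four-membered ring. Going round it, one meets C1, C6, O8 and C4, and then C1 again. C6 keeps the unlabelled oxygen as a carbonyl oxygen outside the ring, and it is now bonded to O8 as well, which gives the ester linkage of the lactone. O8 stands between C6 and C4.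

Where do the substituents end up? C1 keeps its hydrogen and its isopropyl group, and C4 keeps its hydrogen and its fluorinated phenyl ring. C1 and C4 are neighbours in the ring, so the isopropyl group and the phenyl ring sit on adjacent ring carbons. The product is drawn with a defined configuration at both C1 and C4.

Which atom of the ketene pairs with which atom of the aldehyde? The ketene carbon C1 pairs with the aldehyde carbon C4, and the ketene carbon C6 pairs with the aldehyde oxygen O8.

Energies are electronic, at B3LYP-D3(BJ)/def2-SVP in the gas phase, counted from the complex of the two partners; how far a bond has come means the share made of its change in Wiberg bond order between the path's two ends. 24.6 kcal/mol up to the saddle point, -25.4 kcal/mol from end to end of the path. At the saddle point C1-C4 measures 2.40 Å (bond order 0.26) and C6-O8 measures 1.74 Å (bond order 0.47).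

There the two forming bonds have come 36% of their way on the mean; in its class, 342 steps computed alike, the median is 34% and eight of ten lie between 29% and 41%: this step lies inside that span. Halved at the median of their reaction energies, -30.7 kcal/mol, these steps show a median of 32% at the saddle points of the more downhill half and of 36% in the other half: 4 points apart, the more downhill half the less far along, but step by step the tie is weak (a correlation of +0.33 between reaction energy and progress; under +0.50): in this class the two halves do not part clearly; this step is of the less downhill half. The 87 classes computed alike, cut in three by their median reaction energies: in the most downhill third (-107.9 kcal/mol to -31.5 kcal/mol) the classes' saddle points lie at a median of 27%, in the middle third at 39%, in the third at the uphill end (-9.5 kcal/mol to +39.7 kcal/mol) at 51%; this step's class, at -30.7 kcal/mol, is of the middle third; for related steps textbooks know this direction, the more downhill the earlier the saddle point, as the Hammond postulate. Within 7 points of the median of this step's class: there lie eight of ten or more of its steps, and so much a next step of the class has to allow for.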